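`Fc1ccccc1[CH2:3][OH:9].COC[CH:8]=[O:6]`

What can be trusted before any energy is known? Only the drawing. C3 carries a phenyl ring with fluorine on the neighbouring ring carbon, a hydroxyl oxygen O9 and the hydrogen H3. C8 is a carbonyl carbon, double-bonded to O6, and it bears a methoxymethyl group. As drawn, the step is `Fc1ccccc1[CH2:3][OH:9].COC[CH:8]=[O:6]>>Fc1ccccc1[CH:3]=[O:9].COC[CH2:8][OH:6]`. As drawn, from left to right, this step is an uncatalysed transfer of two hydrogens from an alcohol to a carbonyl group. The bond H3-C3 breaks and H3-C8 forms, while O9-H9 breaks and H9-O6 forms. C3-O9 rises to a double bond and C8-O6 drops to a single bond.

What should that cost? The forecaster pictured both hydrogens moving in one cyclic arrangement. The forecaster expected a partly charge-separated transition state with no metal to hold the oxygens together. The forecaster argued that H3-C3 would have to stretch substantially before C8 could accept. It judged that the substituents would pull weakly in opposite directions and lower the barrier only marginally. The forecaster concluded that such a bare double shift would be costly. The product aldehyde should gain from conjugating its carbonyl with the fluorinated ring. The forecaster reasoned that the aliphatic aldehyde would gain on reduction, and it expected the exchange to run downhill.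

Before any number, one has to ask what the number counts. Unless something else is named, barriers are counted from the separated molecules and given in electronic energy, in the gas phase, at ωB97M-V/def2-TZVP//B3LYP-D3(BJ)/def2-SVP. The calculation finds a barrier that comes to 22.3 kcal/mol in electronic energy above the separated molecules at ωB97M-V/def2-TZVP//B3LYP-D3(BJ)/def2-SVP in the gas phase. On the height of this climb: the blind forecast of 38.0 kcal/mol for the barrier in electronic energy above the separated molecules at ωB97M-V/def2-TZVP//B3LYP-D3(BJ)/def2-SVP in the gas phase came out 15.7 kcal/mol too high.

But is that the only honest figure for this saddle point? Counting zero-point energy gives a barrier that comes to 19.7 kcal/mol in electronic energy with zero-point energy above the separated molecules at ωB97M-V/def2-TZVP//B3LYP-D3(BJ)/def2-SVP in the gas phase. Enthalpy brings a barrier that comes to 18.9 kcal/mol in enthalpy above the separated molecules at ωB97M-V/def2-TZVP//B3LYP-D3(BJ)/def2-SVP in the gas phase. The harmonic free energy stands at a barrier that comes to 32.7 kcal/mol in free energy (harmonic, 1 atm) above the separated molecules at ωB97M-V/def2-TZVP//B3LYP-D3(BJ)/def2-SVP in the gas phase. Treating the low modes differently gives a barrier that comes to 33.7 kcal/mol in free energy (low modes after Grimme, 1 atm) above the separated molecules at ωB97M-V/def2-TZVP//B3LYP-D3(BJ)/def2-SVP in the gas phase. The standard state of a free energy for dissolved molecules is unit molar concentration of each species, in place of unit pressure. That convention gives a barrier that comes to 30.8 kcal/mol in free energy (harmonic, 1 M) above the separated molecules at ωB97M-V/def2-TZVP//B3LYP-D3(BJ)/def2-SVP in the gas phase, and beside it stands a barrier that comes to 31.8 kcal/mol in free energy (low modes after Grimme, 1 M) above the separated molecules at ωB97M-V/def2-TZVP//B3LYP-D3(BJ)/def2-SVP in the gas phase.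

How much hangs on the method, with the geometries left alone? On the geometries optimised at B3LYP-D3(BJ)/def2-SVP, the saddle point's and those of the minima on both sides, the barrier in electronic energy above the separated molecules in the gas phase comes to 12.6 kcal/mol at B3LYP-D3(BJ)/def2-SVP, 23.2 kcal/mol at B3LYP/6-31G(d), 21.0 kcal/mol at ωB97X-D/6-311+G(d,p) and 22.3 kcal/mol at ωB97M-V/def2-TZVP. Two of these can be set against the level of the geometry. Set against B3LYP-D3(BJ)/def2-SVP, B3LYP/6-31G(d)//B3LYP-D3(BJ)/def2-SVP raises the barrier, counted from the separated molecules, by 10.6 kcal/mol; both barriers are in electronic energy in the gas phase. Set against B3LYP-D3(BJ)/def2-SVP, ωB97X-D/6-311+G(d,p)//B3LYP-D3(BJ)/def2-SVP raises the barrier, counted from the separated molecules, by 8.4 kcal/mol; both barriers are in electronic energy in the gas phase.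

And what does a surrounding medium do? Going from the gas phase to a conductor-like polarizable continuum model of acetonitrile at B3LYP-D3(BJ)/def2-SVP, in electronic energy, raises the barrier, counted from the separated molecules, by 3.6 kcal/mol. Going from the gas phase to the SMD (solvation model based on density) continuum model of acetonitrile at B3LYP-D3(BJ)/def2-SVP, in electronic energy, raises the barrier, counted from the separated molecules, by 2.8 kcal/mol. Going from the gas phase to a conductor-like polarizable continuum model of toluene at B3LYP-D3(BJ)/def2-SVP, in electronic energy, raises the barrier, counted from the separated molecules, by 2.0 kcal/mol. Going from the gas phase to the SMD (solvation model based on density) continuum model of toluene at B3LYP-D3(BJ)/def2-SVP, in electronic energy, raises the barrier, counted from the separated molecules, by 1.5 kcal/mol.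

Where does the step lead? The path closes with a reaction energy that comes to -0.9 kcal/mol in electronic energy between the minima at the two ends of the path at B3LYP-D3(BJ)/def2-SVP in the gas phase. The calculation also reports a reaction energy that comes to -0.7 kcal/mol in electronic energy between the minima at the two ends of the path at ωB97M-V/def2-TZVP//B3LYP-D3(BJ)/def2-SVP in the gas phase. Full separation gives a reaction energy that comes to -5.8 kcal/mol in electronic energy between the separate, relaxed molecules of the two sides at ωB97M-V/def2-TZVP//B3LYP-D3(BJ)/def2-SVP in the gas phase. The blind forecast of -5.0 kcal/mol for the reaction energy in electronic energy between the separate, relaxed molecules of the two sides at ωB97M-V/def2-TZVP//B3LYP-D3(BJ)/def2-SVP in the gas phase came out 0.8 kcal/mol too high, which counts as a hit.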